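A: Take the drawing first. `[Rh+2:6]<-1<-2<-3<-4([O:1]C(=[O:5])C(C)(C)C)(<-[n:2]5c6ccc(cc6ccc5-c5nnn([cH:3]5)-c5ccccc5)OCC(O)=O)<-[cH]5[cH-]4[cH]1[cH]3[cH]52>>[Rh+2:6]<-1<-2<-3<-45(<-[n:2]6c(ccc7c6ccc(OCC(O)=O)c7)-c6[c:3]5n(nn6)-c5ccccc5)(<-[O:1]=C([OH:5])C(C)(C)C)<-[cH]5[cH]4[cH]1[cH-]2[cH]53`

B: I begin at the far end, at the carboxylic acid tail. A methylene and an ether oxygen lead from it onto the benzo ring of a quinoline. The other ring of the quinoline holds N2, and N2 sits on Rh6. The carbon beside N2 carries a triazole, whose C3 holds H3, and a phenyl group sits on the triazole nitrogen beside C3.

A: What else sits on the metal?

B: The ligands of Rh6 at the start include cyclopentadienyl and pivalate. The pivalate reaches Rh6 through O1, and O5 stays free. At the start C3 touches Rh6, though no bond is drawn.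

A: What does the step do to those atoms?

B: In kind, the step is a metalation of an aromatic carbon by rhodium, with the proton passed to a bound carboxylate. As drawn, Rh6-C3 and H3-O5 form, and C3-H3 breaks. At the end Rh6, N2 and C3 share one ring, and pivalic acid stays on the metal through O1.

A: Which charge does the model carry, and what stands outside the step?

B: The whole is a singly charged cation, computed without a counterion. Opening the carboxylate chelate comes before this step and is not in the barrier.

A: Where do the structures come from?

B: The coordinates and energies were computed with OrbMol v2, which is a neural network potential.

A: And the forecast?

B: The forecaster saw the structures, the kind of step and a remark on the starting form, and no number. It took the metal for a cationic, fairly electrophilic centre, left open by a small unsubstituted ring, and reasoned that N2 already held C3-H3 against Rh6, with no ligand needing to leave. It judged O5 a good internal base, helped by the electron-releasing tert-butyl group, and the triazole hydrogen unusually acidic on its electron-poor ring. From this it pictured a concerted transfer of H3 to O5 with a low barrier, the contact being already paid for at the start. For the end it weighed a strong bond from Rh6 to C3 in a rigid chelate against the loss of the anionic bond through O1, and it settled on moderate exothermicity. At the saddle point it placed the metal to C3 distance only slightly stretched beyond its final value, and C3-H3 clearly broken with the transfer still incomplete.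

A: What did the calculation find along the moving hydrogen?

B: At the start C3-H3 is 1.08 Å, at the transition state 1.30 Å. The guess for C3-H3 at the saddle point, 1.33 Å, proved 0.03 Å too long. H3-O5 goes from 1.31 Å at the saddle point to 0.98 Å at the end. The angle C3-H3-O5 measures 172° in the transition structure.

A: And around the metal?

B: Rh6-C3 runs from 2.53 Å through 2.20 Å in the transition structure to 2.01 Å. For Rh6-C3 in the transition structure the guess stood at 2.16 Å, 0.04 Å too short. At the transition state Rh6-N2 comes to 2.12 Å; it is 2.09 Å at the start and 2.13 Å at the end, and at the transition state Rh6-O1 comes to 2.07 Å; it is 2.02 Å at the start and 2.13 Å at the end. The angle O1-Rh6-C3 is 96° in the transition state, and the angle N2-Rh6-C3 is 78° in the transition structure and 78° at the end.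

A: Which energies go with these structures?

B: OrbMol v2 approximates ωB97M-V/def2-TZVPD, and a small network trained at this level on similar steps corrected the electronic energies. Zero-point energy is not part of the electronic energies, while a hydrogen moves in this step. The measure is gas-phase electronic energy, from the starting form. The calculation shows a 7.9 kcal/mol barrier. One initial conformer underlies the barrier. The guess for the barrier, 8.0 kcal/mol, ended up 0.1 kcal/mol too high.

A: And the end of the step?

B: Counted from the start, the final form is 10.0 kcal/mol lower. On the end minus the start the forecaster offered -8.0 kcal/mol, which is 2.0 kcal/mol too high. That leaves 17.9 kcal/mol for the reverse step.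

A: How much of the cycle stands behind these figures?

B: The other steps of the cycle were not calculated.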